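The step is drawn as `c1ccc([C:4]#[N+:9][S-:1])cc1.CC(C)O[CH:7]=[CH2:2]>>CC(C)O[C@@H:7]1[C:4](c2ccccc2)=[N:9][S:1][CH2:2]1`. A phenyl ring sits on C4. C4 is triply bonded to N9, which carries the positive charge, and N9 is bonded to S1, which carries the negative charge. On the other side, C7 bears the oxygen of an isopropyl ether, and C2 is the bare methylene end of the double bond to C7.

Partner A is `[S-:1][N+:9]#[C:4]c1ccccc1`, which bears S1, C4 and N9, and partner B is `[CH2:2]=[CH:7]OC(C)C`, which bears C2 and C7.

As drawn, from left to right, this step is a 1,3-dipolar cycloaddition of a nitrile sulfide to an alkene.

Which bonds have to change? Two bonds form: C4-C7 and S1-C2. C7-C2 drops to a single bond, and C4-N9 is drawn triple on the left and double on the right. The product is drawn with a ring of five atoms, which holds sulfur, nitrogen and three carbons.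

What would one expect from the structures alone? The forecaster reasoned that C2 would be the electron-rich end of the alkene. It reasoned that this end would pair with the soft sulfur S1. The forecaster expected S1-C2 to be further along than C4-C7 at the transition state. The forecaster reasoned that a partial sulfur-carbon bond would stay long, and that C4-C7 would be still weakly formed. It reasoned that the alkene would add readily, and that the phenyl group would raise the barrier by stabilising partner A.

How long are the forming bonds at the transition state? The optimised structure is a saddle point with a single imaginary frequency of 402i cm-1, and it has C4-C7 at 2.19 Å and S1-C2 at 2.65 Å at the transition state. The forecast of 2.30 Å for C4-C7 turned out 0.11 Å too long, which counts as a hit. On the sulfur side, the forecast of 2.40 Å for S1-C2 turned out 0.25 Å too short.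

What moves in the imaginary mode? C4-C7 makes up 71% of the stretching of the two forming bonds in the imaginary mode, and S1-C2 makes up 29% of the stretching of the two forming bonds in the imaginary mode.

How far has each forming bond come? For this question and the next, by bond order is meant the Wiberg bond order in the IAO basis, by charge the IAO charge, at B3LYP-D3(BJ)/def2-SVP. The bond order of C4-C7 at the transition state, 0.33, and that of S1-C2, 0.30, are about the same. In terms of progress, C4-C7 has made 34% of its change in bond order at the transition state, and S1-C2 has made 31% of its change in bond order. The blind forecast that S1-C2 would be further along than C4-C7 at the transition state stays open: the calculation does not settle it.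

Where does this point lie between the two ends of the path? The two forming bonds have made 33% of their change in bond order on average at the transition state, and the transition state is early. The two drawn multiple bonds stand at this point as C4-N9 with a bond order of 2.07 at the transition state and C7-C2 with a bond order of 1.53. Over the whole path, along the path the bonds change in one stage.

Energies come next, and unless the sentence names something else, read every energy as enthalpy at ωB97M-V/def2-TZVP on geometries from B3LYP-D3(BJ)/def2-SVP in the gas phase and every barrier as measured from the complex of the two partners.

What does it cost to bend each partner into shape? The electronic distortion energy of partner A at B3LYP-D3(BJ)/def2-SVP in the gas phase, 20.4 kcal/mol, is larger than that of partner B, 7.7 kcal/mol. Once bent, the two partners attract each other, and the balance of the three terms is this: the 20.4 kcal/mol of electronic energy to distort partner A, the 7.7 kcal/mol of electronic energy to distort partner B and the electronic interaction energy of -21.5 kcal/mol between them add up to the barrier of 6.6 kcal/mol in electronic energy above the separated molecules at B3LYP-D3(BJ)/def2-SVP in the gas phase.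

How high is the barrier, then, on the enthalpy scale? The calculation gives a 17.6 kcal/mol barrier in enthalpy above the complex of the two partners at ωB97M-V/def2-TZVP//B3LYP-D3(BJ)/def2-SVP in the gas phase. The blind forecast of 14.0 kcal/mol for the barrier in enthalpy above the complex of the two partners at ωB97M-V/def2-TZVP//B3LYP-D3(BJ)/def2-SVP in the gas phase turned out 3.6 kcal/mol too low.

Where does the step end? Beyond the saddle point the path runs down to the ring, and the computed balance of the two ends is a -40.3 kcal/mol reaction energy in enthalpy between the minima at the two ends of the path at ωB97M-V/def2-TZVP//B3LYP-D3(BJ)/def2-SVP in the gas phase.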